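I read the groups off the drawing first. In `C[C:4](=[CH2:8])[C:7](F)=[CH2:5]` a fluorine sits on C7, next to the methylene end C5. A methyl group sits on C4, next to the methylene end C8. In `C/[N:6]=[CH:3]/C1OCCO1` a methyl group sits on N6 and a dioxolane ring sits on C3. The whole step as drawn is `C[C:4](=[CH2:8])[C:7](F)=[CH2:5].C/[N:6]=[CH:3]/C1OCCO1>>C[C:4]1=[C:7](F)[CH2:5][N:6](C)[C@@H:3](C2OCCO2)[CH2:8]1`. Two bonds form: C8-C3 and C5-N6. C4-C7 rises to a double bond. C8-C4 and C7-C5 drop to single bonds, and so does C3-N6. The transition state is exo, and its reacting atoms form a ring of six atoms. The step drawn here, read from left to right, is a hetero-Diels-Alder reaction of a diene with a heterodienophile.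

What height comes next? The forecaster reasoned that a neutral imine would be a sluggish partner. It reasoned that repulsion from the nitrogen lone pair and a high-lying imine acceptor orbital would keep the overlap weak. It expected the fluorine to slightly destabilise the forming C5-N6 bond. The forecaster concluded that these effects would weigh on the barrier. For the overall energy, the forecaster reasoned that three pi bonds would be traded for two sigma bonds and a new ring alkene. It expected that trade to release a great deal of energy.

I fix the terms now: unless something else is named, an energy here is an electronic energy at ωB97M-V/def2-TZVP on geometries from B3LYP-D3(BJ)/def2-SVP in the gas phase and a barrier is counted from the separated molecules. The calculation gives a barrier that comes to 23.1 kcal/mol above the separated molecules, in electronic energy at ωB97M-V/def2-TZVP//B3LYP-D3(BJ)/def2-SVP in the gas phase. The blind forecast of 27.0 kcal/mol for the barrier in electronic energy above the separated molecules at ωB97M-V/def2-TZVP//B3LYP-D3(BJ)/def2-SVP in the gas phase was 3.9 kcal/mol too high.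

Now I walk through the kinds of energy. Zero-point energy comes in at the start, and I write a barrier that comes to 25.0 kcal/mol above the separated molecules, in electronic energy with zero-point energy at ωB97M-V/def2-TZVP//B3LYP-D3(BJ)/def2-SVP in the gas phase. The enthalpy of activation is the heat content of the saddle point minus that of the separated molecules, so zero-point and thermal motion count and entropy does not. That kind yields a barrier that comes to 24.2 kcal/mol above the separated molecules, in enthalpy at ωB97M-V/def2-TZVP//B3LYP-D3(BJ)/def2-SVP in the gas phase. I move on and find a barrier that comes to 39.2 kcal/mol above the separated molecules, in free energy (harmonic, 1 atm) at ωB97M-V/def2-TZVP//B3LYP-D3(BJ)/def2-SVP in the gas phase. The treatment of low modes brings a barrier that comes to 39.3 kcal/mol above the separated molecules, in free energy (low modes after Grimme, 1 atm) at ωB97M-V/def2-TZVP//B3LYP-D3(BJ)/def2-SVP in the gas phase. The standard state is my next switch, and I note a barrier that comes to 37.3 kcal/mol above the separated molecules, in free energy (harmonic, 1 M) at ωB97M-V/def2-TZVP//B3LYP-D3(BJ)/def2-SVP in the gas phase. Both switches at once leave a barrier that comes to 37.4 kcal/mol above the separated molecules, in free energy (low modes after Grimme, 1 M) at ωB97M-V/def2-TZVP//B3LYP-D3(BJ)/def2-SVP in the gas phase.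

Now the level of theory: with the saddle point and the minima on both sides kept as optimised at B3LYP-D3(BJ)/def2-SVP, the barrier in electronic energy above the separated molecules in the gas phase comes to 14.3 kcal/mol at B3LYP-D3(BJ)/def2-SVP, 12.7 kcal/mol at PBE0-D3(BJ)/def2-SVP, 22.1 kcal/mol at ωB97X-D/6-311+G(d,p) and 23.1 kcal/mol at ωB97M-V/def2-TZVP. I take the shifts one at a time. First, from B3LYP-D3(BJ)/def2-SVP to PBE0-D3(BJ)/def2-SVP//B3LYP-D3(BJ)/def2-SVP the barrier, counted from the separated molecules, falls by 1.6 kcal/mol; both barriers are in electronic energy in the gas phase. Second, from B3LYP-D3(BJ)/def2-SVP to ωB97X-D/6-311+G(d,p)//B3LYP-D3(BJ)/def2-SVP the barrier, counted from the separated molecules, rises by 7.8 kcal/mol; both barriers are in electronic energy in the gas phase.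

Solvent comes last, through four continuum treatments. Here, going from the gas phase to a conductor-like polarizable continuum model of toluene at B3LYP-D3(BJ)/def2-SVP, in electronic energy, raises the barrier, counted from the separated molecules, by 1.5 kcal/mol. Next, going from the gas phase to the SMD (solvation model based on density) continuum model of toluene at B3LYP-D3(BJ)/def2-SVP, in electronic energy, moves the barrier, counted from the separated molecules, by 0.9 kcal/mol: the two values count as about the same. Then, going from the gas phase to a conductor-like polarizable continuum model of acetonitrile at B3LYP-D3(BJ)/def2-SVP, in electronic energy, raises the barrier, counted from the separated molecules, by 2.7 kcal/mol. Finally, going from the gas phase to the SMD (solvation model based on density) continuum model of acetonitrile at B3LYP-D3(BJ)/def2-SVP, in electronic energy, raises the barrier, counted from the separated molecules, by 2.0 kcal/mol.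

Where does the step lead? The path closes with a -30.1 kcal/mol reaction energy between the minima at the two ends of the path, in electronic energy at ωB97M-V/def2-TZVP//B3LYP-D3(BJ)/def2-SVP in the gas phase. The geometry's own level gives a -29.4 kcal/mol reaction energy between the minima at the two ends of the path, in electronic energy at B3LYP-D3(BJ)/def2-SVP in the gas phase. The two sides also show a -35.2 kcal/mol reaction energy between the separate, relaxed molecules of the two sides, in electronic energy at ωB97M-V/def2-TZVP//B3LYP-D3(BJ)/def2-SVP in the gas phase. The blind forecast of -31.0 kcal/mol for the reaction energy in electronic energy between the separate, relaxed molecules of the two sides at ωB97M-V/def2-TZVP//B3LYP-D3(BJ)/def2-SVP in the gas phase was 4.2 kcal/mol too high.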